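`CO[C:2]1=[N:6][C@H:1](c2ccc(Cl)cc2)[CH2:7]1`

Two groups sit on the reacting atoms as drawn. A methoxy group stands on C2, and a phenyl ring with a chlorine atom in its para position stands on C1. C1 also bears one hydrogen and is the stereocentre of the molecule. C7 is a methylene carbon with two hydrogens and no other group, and N6 carries no substituent at all. The reactant, `COC1=N[C@H](c2ccc(Cl)cc2)C1`, is a four-membered ring of three carbons and one nitrogen, with one double bond in the ring. With its labels, `CO[C:2]1=[N:6][C@H:1](c2ccc(Cl)cc2)[CH2:7]1`, the ring can be followed atom by atom: C2 is doubly bonded to N6, N6 is singly bonded to C1, C1 to C7, and C7 back to C2. The methoxy group therefore sits on a carbon of the ring double bond, and the chlorophenyl group sits on a saturated ring carbon bonded to nitrogen.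

In this step C7-C1 breaks and the ring opens. C7-C2 rises to a double bond, N6-C1 rises to a double bond, and C2-N6 drops to a single bond. The product, `C=C(/N=C/c1ccc(Cl)cc1)OC`, labelled `CO[C:2](/[N:6]=[CH:1]/c1ccc(Cl)cc1)=[CH2:7]`, is an open chain that runs C7, C2, N6, C1, with a double bond at each end and a single bond in the middle. The methoxy group stays on C2, which now stands next to a terminal methylene group, C7. The chlorophenyl group stays on C1, which keeps its one hydrogen and is drawn in the (E) form about its double bond to N6. As drawn, the product has no stereocentre. Reactant and product are isomers, and the chlorophenyl ring and the methoxy group keep their own bonds as drawn.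

For this reaction's class there is a card, counted over 41 reactions that we computed ourselves; as drawn, each is a four-electron ring opening of a 1-azetine, and each has a path that joins its two ends; all of them are computed here along the path that forms the new carbon-nitrogen double bond in the (E) form, and start from a 2-methoxy-1-azetine with a group at position 4. Energies are electronic energies at ωB97M-V/def2-TZVP//B3LYP-D3(BJ)/def2-SVP in the gas phase; a barrier counts from the minimum at the reactant end of the path. The card's barriers have a median of 34.8 kcal/mol; eight of ten lie between 27.7 kcal/mol and 38.9 kcal/mol. The card's test on itself: each member is left out in turn and given the median of the others; the mean absolute error is 2.9 kcal/mol, and 54% of the estimates lie within two kcal/mol. Made without this reaction, the estimate is 34.8 kcal/mol. Computed for this reaction itself, the barrier is 33.7 kcal/mol. That lies inside the span of the card's middle eight tenths. The estimate missed by 1.1 kcal/mol, too high; that is smaller than the card's mean error of 2.9 kcal/mol. At the saddle point, C7-C1: between 2.12 Å and 2.17 Å in eight of ten of the card's reactions, 2.16 Å by the card's estimate, 2.16 Å in the calculation. The saddle point is central, judged by how far the bond changes have come.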